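`FC(F)[C:2]#[N+:7][S-:9].CCO[CH:3]=[C:6](C)C>>CCO[C@@H:3]1[S:9][N:7]=[C:2](C(F)F)[C:6]1(C)C`

`[CH:2]#[N+:7][S-:9].CCO[CH:3]=[C:6](C)C>>CCO[C@@H:3]1[S:9][N:7]=[CH:2][C:6]1(C)C`

Taken from left to right as drawn, the one reaction is a 1,3-dipolar cycloaddition of a nitrile sulfide to an alkene and so is the other.

Same in both: the alkene on the left, with the ethoxy group and a hydrogen on C3 and two methyl groups on C6. Same as well: the nitrile sulfide core, with C2 triple-bonded to N7, a positive formal charge on N7 and a negative one on S9. Each left-hand side is two molecules, that nitrile sulfide and that alkene. Each right-hand side is one molecule with a five-membered ring of one sulfur, one nitrogen and three carbons.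

What the right-hand side has and the left lacks: two new single bonds, C2-C6 and S9-C3. What's gone: the double bond between C6 and C3, as C6-C3 drops to a single bond; the triple bond, as C2-N7 is drawn double on the right; and both formal charges.

The one changed group is on C2: a difluoromethyl group in the difluoromethyl member, a hydrogen in the hydrogen member. It stands directly on an atom whose bonds change, on both sides of the arrow. On the left that atom is the nitrile carbon; on the right it's the ring carbon between N7 and C6. S9-C3 is the ring bond opposite C2.

What is compared throughout is the electronic reaction energy in the gas phase; lower means more negative or less positive, and a lower member is named only where the two differ by more than 1.0 kcal/mol; either member's reaction energy is a difference between the separate, relaxed molecules of the two sides: right-hand side less left-hand side; at neither level is a structure relaxed again: reactants and products stand as optimised at B3LYP-D3(BJ)/def2-SVP.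

For the reaction energy at B3LYP/def2-SVP the calculation returns -40.6 kcal/mol for the difluoromethyl member and -36.5 kcal/mol for the hydrogen member; the two differ by 4.1 kcal/mol, with the difluoromethyl member the lower.

At B3LYP-D3(BJ)/def2-SVP the reaction energy of the difluoromethyl member is -51.4 kcal/mol and that of the hydrogen member -44.8 kcal/mol; the difference comes to 6.6 kcal/mol, and the lower value belongs to the difluoromethyl member.

Subtracting the difluoromethyl member's reaction energy from the hydrogen member's gives the energy of a formal exchange: the hydrogen member's reaction forwards, the difluoromethyl member's backwards.

The shifts from B3LYP/def2-SVP to B3LYP-D3(BJ)/def2-SVP are -10.8 kcal/mol (the difluoromethyl member) and -8.3 kcal/mol (the hydrogen member); the difference between the two changes by 2.5 kcal/mol, from +4.1 kcal/mol to +6.6 kcal/mol.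

For this class the count runs over 1,131 pairs, which draw on 621 reactions: the median sizes are 10.1 kcal/mol for the shift of a reaction energy and 0.9 kcal/mol for the change of a difference; in eight pairs out of ten the change stays at 1.9 kcal/mol or less; of 879 pairs with a lower member at B3LYP/def2-SVP, that member is still the lower at B3LYP-D3(BJ)/def2-SVP in 792, the other one in 6, and the call is too close in 81; this pair is part of that count.

In the case of one more pair from this class, the difference at B3LYP/def2-SVP is kept as the estimate at B3LYP-D3(BJ)/def2-SVP, with 1.9 kcal/mol either way covering eight cases out of ten; in 792 of the 879 ranked pairs the lower member stays the same; the 0.9 kcal/mol of a difference compares with 10.1 kcal/mol for a reaction energy on its own: at least double; what is measured is the change of level, not the error of either level.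

The rule, applied to this pair, misses by 2.5 kcal/mol, outside the 1.9 kcal/mol allowed; the difluoromethyl member stays the lower member, at B3LYP/def2-SVP and at B3LYP-D3(BJ)/def2-SVP.

How often such an estimate holds was counted on some computed cases of the class; for further cases it may hold less often.

On the same geometries the more reliable ωB97M-V/def2-TZVP gives reaction energies of -59.6 kcal/mol for the difluoromethyl member and -52.9 kcal/mol for the hydrogen member.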